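The methoxy member: `N#CC[C:8](CC#N)=[C:9]=O.CO[C:4]#[CH:7]>>CO[C:4]1=[CH:7][C:8](CC#N)(CC#N)[C:9]1=O`. The trifluoromethyl member: `N#CC[C:8](CC#N)=[C:9]=O.FC(F)(F)[C:4]#[CH:7]>>N#CC[C:8]1(CC#N)[C:9](=O)[C:4](C(F)(F)F)=[CH:7]1`.

Taken from left to right as drawn, each of the two reactions is a [2+2] cycloaddition of a ketene with an alkyne to a cyclobutenone.

Same in both members: the left-hand side holds the ketene, with C9 as its carbonyl carbon and C8 carrying two cyanomethyl groups, plus a terminal alkyne whose triple bond runs between C4 and C7, with the hydrogen on C7. The right-hand side is one molecule in both members, a cyclobutenone with a four-membered carbon ring. Its ring runs C4, C7, C8, C9 and back to C4.

Two bonds form, the same two in both members: C8-C7 and C9-C4. The left-hand side has neither of them. No bond between the labelled atoms is gone outright. C8-C9 drops to a single bond, and C4-C7, triple on the left-hand side, is a double bond on the right-hand side.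

The one group that is changed is the group on C4. In the methoxy member it is a methoxy group, bonded through its oxygen; in the trifluoromethyl member it is a trifluoromethyl group, bonded through its carbon. Either way it stands directly on an atom whose bonds change, on both sides: on the left-hand side on the alkyne carbon that carries no hydrogen, on the right-hand side on the ring carbon double-bonded to C7 and single-bonded to the carbonyl carbon C9. On the right-hand side C7 and C9 are the ring neighbours of C4, and C8 lies across the ring from it.

The four reaction energies are electronic energies, computed at B3LYP-D3(BJ)/def2-SVP; the same structures, those optimised in the gas phase, are used in both media; a difference of 1.0 kcal/mol or less is too close to call; above that, the lower reaction energy is the more negative or less positive one; both reaction energies are defined alike: the difference between the separate, relaxed molecules of the two sides, with the left-hand side subtracted.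

In the gas phase the methoxy member shows a reaction energy of -58.4 kcal/mol, the trifluoromethyl member one of -49.6 kcal/mol; the two differ by 8.8 kcal/mol, with the methoxy member the lower.

The methoxy member has a reaction energy of -57.8 kcal/mol in a conductor-like polarizable continuum model of toluene, the trifluoromethyl member one of -49.9 kcal/mol; the two differ by 7.9 kcal/mol, with the methoxy member the lower.

Run the trifluoromethyl member's reaction forwards and the methoxy member's backwards, on paper: the energy of that exchange is the trifluoromethyl member's reaction energy less the methoxy member's.

The shifts from the gas phase to the conductor-like model of toluene are +0.6 kcal/mol (the methoxy member) and -0.3 kcal/mol (the trifluoromethyl member); the difference was +8.8 kcal/mol and becomes +7.9 kcal/mol: a change of 0.9 kcal/mol.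

Within the class (83 counted pairs from 74 reactions), a reaction energy shifts by 0.5 kcal/mol in the median, a difference by 0.4 kcal/mol (sizes only); eight in ten differences change by 0.9 kcal/mol at most; a lower member is named in the gas phase in 77 pairs; in the conductor-like model of toluene that member stays lower in 73, gives way in none, and the call is too close in 4; the pairs counted for the class include this pair.

If a pair is a new one of this class, take the difference as it stands in the gas phase and use that value in the conductor-like model of toluene: eight pairs out of ten stay within 0.9 kcal/mol; the lower member stays the lower in 73 of 77 pairs that can be ranked; single reaction energies are shifted more, but less than twice as much: 0.5 kcal/mol against 0.4 kcal/mol in the median; whether the continuum model is right in itself, these counts do not say.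

This pair's own difference changes by 0.9 kcal/mol between the two settings, within the rule's 0.9 kcal/mol; and the methoxy member keeps the lower reaction energy from the gas phase to the conductor-like model of toluene.

How often such an estimate holds was counted on some computed cases of the class; for further cases it may hold less often.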